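On the left of `C/[CH:10]=[CH:9]/OC(F)(F)F.C[C:8](=[O:3])[O:7][OH:2]>>C[C@H:10]1[C@H:9](OC(F)(F)F)[O:2]1.C[C:8]([OH:3])=[O:7]`, C9 of the alkene bears the trifluoromethoxy group through its oxygen, and C10 bears a methyl group. The peracid carries H2 on its terminal oxygen O2, O2 is joined to O7, and O7 and the carbonyl oxygen O3 both stand on C8, which also bears a methyl group. As drawn, from left to right, this step is an epoxidation of an alkene by a peracid (the Prilezhaev reaction). Read from the drawing, C10-O2, C9-O2 and H2-O3 form, and O2-H2 and O2-O7 break. On the acid side, O7-C8 rises to a double bond and C8-O3 drops to a single bond. C10-C9 drops to a single bond as well.

From these structures one would expect all of these changes to pass through a single transition state, in one stage. The forecaster reasoned that the oxygen on C9 should donate into the double bond and make it electron-rich. The forecaster thought that the trifluoromethyl group would pull some of that donation back, and that the methyl on C10 would add a little more. The forecaster inferred its barrier above the complex from that balance. The forecaster argued that the alkene would attack O2 and stretch O2-O7. It judged that O2-O7 would change before C10-O2, with the carbon-oxygen bonds still long. The forecaster reasoned that an exothermic step on an electron-rich alkene should have an early transition state.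

For the numbers that follow, here the level is B3LYP-D3(BJ)/def2-SVP in the gas phase, energies are told in electronic energy and a barrier is measured from the complex of the two partners, save where something else is named, and by bond order is meant the Wiberg bond order in the IAO basis.

Where along the path does the transition state lie? The transition state lies at 41% of the stretch of the path in which the bonds change. How high does the path stand there? The calculation arrives at a barrier of 28.9 kcal/mol at ωB97M-V/def2-TZVP//B3LYP-D3(BJ)/def2-SVP in the gas phase, in electronic energy, above the complex of the two partners. Next to it comes a barrier of 19.4 kcal/mol at B3LYP-D3(BJ)/def2-SVP in the gas phase, in electronic energy, above the complex of the two partners. The blind forecast of 15.0 kcal/mol for the barrier in electronic energy above the complex of the two partners at B3LYP-D3(BJ)/def2-SVP in the gas phase came out 4.4 kcal/mol too low. On the position of the transition state, the blind forecast that the transition state would be early holds: the several forming and breaking bonds have made 29% of their change in bond order at the transition state, on average: by that measure (under 40% early, over 60% late) it is early; where it lies on the way, in per cent of the stretch, is another measure.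

Do the bonds change together or one after the other? Along the path C10-O2 and C9-O2 change together, and along the path H2-O3 and O2-H2 change together. Along the path O2-O7 changes before O2-H2. The blind forecast that O2-O7 would change before C10-O2 along the path has the numbers leaning for it: the bond orders that follow put O2-O7 ahead, though its lead is not wide enough on every measure for a firm call.

The bonds around O2 and H2 are the ones to follow next. 49% of the way along the stretch of the path in which the bonds change, the electronic energy at B3LYP-D3(BJ)/def2-SVP in the gas phase lies 18.8 kcal/mol above the complex of the two partners; C10-O2 measures 1.99 Å (bond order 0.40), C9-O2 measures 1.97 Å (0.37), H2-O3 measures 1.53 Å (0.21), O2-H2 measures 1.04 Å (0.66), O2-O7 measures 1.93 Å (0.40). As for the course of the energy, the blind forecast that the path would run in one stage holds: the path has a single stage.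

H2 and O7 are the atoms to watch from here. 99% of the way along the stretch of the path in which the bonds change, the electronic energy at B3LYP-D3(BJ)/def2-SVP in the gas phase lies 35.4 kcal/mol below the complex of the two partners; C10-O2 measures 1.55 Å (bond order 0.86), C9-O2 measures 1.53 Å (0.87), H2-O3 measures 0.99 Å (0.72), O2-H2 measures 1.64 Å (0.14), O2-O7 measures 2.33 Å (0.02). The path goes on beyond the point at 99% of that stretch: the energy there is still 18.7 kcal/mol above the minimum at the product end of the path. The step has a -54.1 kcal/mol reaction energy at B3LYP-D3(BJ)/def2-SVP in the gas phase, in electronic energy, between the minima at the two ends of the path.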